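A forecaster's first thought would go to the small ring drawn on the left of this step. The step is drawn as `C[Si](C)(C)[C@@H:2]1[C:5](=O)[CH:9]=[C:1]1Cl>>C[Si](C)(C)/[CH:2]=[C:1](/Cl)[CH:9]=[C:5]=O`.

The step drawn here, read from left to right, is an electrocyclic ring opening of a cyclobutenone to a vinylketene.

What do the structures themselves say? The ring holds four carbons in the order C1, C2, C5, C9. C5 bears the carbonyl oxygen, C2 bears the trimethylsilyl group and C1 bears the chlorine. On the right the ring is gone: C5-C2 breaks, C1-C2 rises to a double bond, C9-C1 drops to a single bond and C5-C9 rises to a double bond. The open chain thus ends in the ketene carbon C5.

How hard should this opening be? The forecaster reasoned that release of the small ring would drive the step. It argued that the trimethylsilyl group on C2 would assist through donation from its carbon-silicon bond into the growing pi system. The forecaster judged the chlorine on C1 to be of smaller effect on the barrier. It expected a barrier a little below that of the unsubstituted cyclobutenone.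

What should the saddle point look like? The forecaster pictured C5-C2 as clearly stretched there, with the new pi bonds only partly formed. The forecaster concluded that a partly broken bond and a ketene not yet linear would mean a central transition state.

Now the calculation, and first the question of height. The level is ωB97X-D/def2-TZVP//B3LYP-D3(BJ)/def2-SVP in the gas phase and the energies are given in enthalpy, unless something else is named; a barrier is counted from the minimum at the reactant end of the path. For this opening the calculation gives a 22.3 kcal/mol barrier in enthalpy above the minimum at the reactant end of the path at ωB97X-D/def2-TZVP//B3LYP-D3(BJ)/def2-SVP in the gas phase. The blind forecast of 27.0 kcal/mol for the barrier in enthalpy above the minimum at the reactant end of the path at ωB97X-D/def2-TZVP//B3LYP-D3(BJ)/def2-SVP in the gas phase came out 4.7 kcal/mol too high.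

What separates the two ends of the path? Between ring and open chain stands a reaction energy of 1.1 kcal/mol in enthalpy between the minima at the two ends of the path at ωB97X-D/def2-TZVP//B3LYP-D3(BJ)/def2-SVP in the gas phase.

How far apart do the two ring carbons move? The optimised structures have C5-C2 at 1.57 Å at the reactant end of the path and then C5-C2 at 2.15 Å at the transition state. The forecast of 2.10 Å for C5-C2 came out 0.05 Å too short, which counts as a hit.

What happens to the electrons on those two carbons? Charges are IAO charges and bond orders are Wiberg bond orders in the IAO basis, at B3LYP-D3(BJ)/def2-SVP. The carbonyl carbon shows a charge of 0.39 e on C5 at the reactant end of the path and then a charge of 0.41 e on C5 at the transition state. The silyl-bearing carbon shows a charge of -0.44 e on C2 at the reactant end of the path and then a charge of -0.52 e on C2 at the transition state.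

That leaves the look of the saddle point itself. The breaking bond shows a C5-C2 bond order of 0.40, and C5-C2 has made 59% of its change in bond order. Along the rest of the chain the calculation finds a C5-C9 bond order of 1.33, a C1-C2 bond order of 1.34 and a C9-C1 bond order of 1.37. How is the path divided? Along the path the bonds change in one stage. The blind forecast that the transition state would be central holds: the saddle point is central.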